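I start with what stays put. The fused nitrogen ring keeps its ethyl ester and its propyl group. The metal keeps its pincer and its carbon monoxide. Everything else is the moving part, and here it is.

`CCCc1c([C:5](CCC)=[O:3])nnc2c(C(=O)OCC)cnn12.[RuH2:1]<-1<-2(<-[C-]#[O+])<-[P](C)(C)CC[NH:6]1CC[P]2(C)C>>CCCc1c([C@H:5](CCC)[O-:3])nnc2c(C(=O)OCC)cnn12.[RuH+:1]<-1<-2(<-[C-]#[O+])<-[P](CC[NH:6]2CC[P]1(C)C)(C)C`

The origin of geometries and energies is the neural network potential OrbMol v2. I read the drawing first. The two drawn molecules make up a single complex at the start. In the starting complex Ru1 carries carbon monoxide and an amine pincer with two dimethylphosphino arms. Ru1 also carries H1 and a further hydride. The amine is N6, and it carries H6. On the other partner, C5 bears O3 and a propyl group and is bonded to the ring. What happens here is a hydride transfer from ruthenium to a carbonyl carbon, which gives an ion pair. In the drawing C5-H1 forms while Ru1-H1 breaks.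

The forecaster was given the drawing, the kind of step, the method and a note on the starting form, and no number. The forecaster saw opposed hydrides on the metal and judged that each pushed hard against the other, which left H1 loosely held and strongly nucleophilic. It reasoned that the carbon monoxide removed some density and that the electron-rich phosphine arms more than restored it. It expected N6-H6 to catch O3 by a strong hydrogen bond as O3 gained charge, in an outer-sphere, bifunctional transfer with H6 left on nitrogen. The forecaster judged C5 unusually electrophilic, with the nitrogen-rich ring and the ester draining it and spreading the charge of the growing alkoxide. It reasoned that the saddle point lay early and low, and that only the propyl bulk and the reorientation of the ring cost energy. It weighed the price of separating charge against the tight pairing, the vacant metal site near O3 and the charge taken up by the ring, and it expected a step slightly uphill. It also expected an early but real transfer, with H1 still far from C5 and Ru1-H1 stretched only a little.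

Now the calculation. OrbMol v2 imitates ωB97M-V/def2-TZVPD, and a small network taught at this level on similar steps corrected its electronic energies. I take the energies first. Barriers are counted from the starting minimum, in gas-phase electronic energy. The computation returns a barrier that comes to 7.4 kcal/mol. The start is one located arrangement of the partners, in one conformer, which need not be the lowest. The guess for the barrier, 7.0 kcal/mol, ended up 0.4 kcal/mol too low. The step ends 3.9 kcal/mol below its start. That leaves an activation barrier of 11.3 kcal/mol for the way back. On end minus start the forecaster gave 1.0 kcal/mol, which is 4.9 kcal/mol too high. The electronic energies hold no zero-point energy, while a hydrogen moves in this step.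

Now the atoms. No bond lengths are given for the start and the end, as too few were checked. How far has H1 travelled? C5-H1 is 1.73 Å at the top of the barrier. The forecast of 1.60 Å for C5-H1 in the transition structure proved 0.13 Å too short. Ru1-H1 is 1.74 Å at the top of the barrier. On Ru1-H1 at the transition state the forecaster offered 1.85 Å, which is 0.11 Å too long. The angle Ru1-H1-C5 is 149° at the top of the barrier. And what holds O3? O3···H6 is 1.85 Å at the top of the barrier. At the top of the barrier the angle N6-H6-O3 comes to 156°. N6-H6 reads 1.03 Å at the top of the barrier. O3-C5 is 1.24 Å at the top of the barrier. At the top of the barrier Ru1-N6 stands at 2.18 Å. I follow the partners to the finish. H6 stays on N6, and at the end it holds O3 in an ion pair, and its own move was not followed. At the end H1 still bridges to Ru1, though the drawing shows no bond.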